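`[BH3-:5][NH3+:4].CC[N:1]=[C:8](C)C>>[BH2:5][NH2:4].CC[NH:1][CH:8](C)C`

`[BH3-:5][NH3+:4].COC(=O)C[N:1]=[C:8](C)C>>[BH2:5][NH2:4].COC(=O)C[NH:1][CH:8](C)C`

Taken from left to right as drawn, the one reaction is a transfer of two hydrogens from an amine borane to an imine and so is the other.

The ethyl member and the (methoxycarbonyl)methyl member start from the same amine borane, in which B5 bears H5 and N4 bears H4, and both give the same aminoborane, `[BH2:5][NH2:4]`. Beside the amine borane on the left-hand side stands an imine, with N1 doubly bonded to C8; beside the aminoborane on the right-hand side stands a secondary amine. In both members, the right-hand side has two new bonds, H4-N1 and H5-C8. Two bonds are gone, H4-N4 and B5-H5. C8-N1 drops to a single bond, and the formal charges on B5 and N4 are absent from the right-hand side.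

The one group that is changed is the substituent on N1, present on both sides of each reaction. In the ethyl member it is an ethyl group, in the imine `CC[N:1]=[C:8](C)C` and the amine `CC[NH:1][CH:8](C)C`. In the (methoxycarbonyl)methyl member it is a (methoxycarbonyl)methyl group, in the imine `COC(=O)C[N:1]=[C:8](C)C` and the amine `COC(=O)C[NH:1][CH:8](C)C`. Each group is attached to N1, an atom whose bonds change, through a methylene carbon. The ester group of the (methoxycarbonyl)methyl member stands on that methylene carbon, one atom further off from N1.

Which member has the lower, that is the more negative, reaction energy is said only for differences above 1.0 kcal/mol; only the medium changes; the reaction energies stay electronic and at B3LYP-D3(BJ)/def2-SVP; in the solvent model no structure is relaxed again: reactants and products stand as optimised in the gas phase; right-hand side less left-hand side, taken between the separate, relaxed molecules of the two sides: that is either member's reaction energy.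

In the gas phase, -26.2 kcal/mol is computed as the reaction energy of the ethyl member, -27.9 kcal/mol as that of the (methoxycarbonyl)methyl member; the (methoxycarbonyl)methyl member's reaction energy is the lower of the two, by 1.7 kcal/mol.

Taken in a conductor-like polarizable continuum model of toluene, the reaction energy is -19.5 kcal/mol in the ethyl member's case and -21.4 kcal/mol in the (methoxycarbonyl)methyl member's: the (methoxycarbonyl)methyl member is lower in reaction energy by 1.9 kcal/mol.

On paper, the (methoxycarbonyl)methyl member's reaction forwards and the ethyl member's backwards add up to an exchange, whose energy is the (methoxycarbonyl)methyl member's reaction energy less the ethyl member's.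

Between the gas phase and the conductor-like model of toluene the shifts in reaction energy are +6.7 kcal/mol for the ethyl member, +6.5 kcal/mol for the (methoxycarbonyl)methyl member; that takes the difference from -1.7 kcal/mol to -1.9 kcal/mol: a change of 0.2 kcal/mol.

In this class, where 151 pairs of 125 reactions are counted, a reaction energy shifts by 6.0 kcal/mol in the median, a difference by 0.3 kcal/mol (sizes only); eight in ten differences change by 0.6 kcal/mol at most; ranking is possible in the gas phase for 95 pairs: in the conductor-like model of toluene the ranking comes out the same in 93, opposite in none, too close to call in 2; that count includes this pair.

If the pair is a new one of this class, the difference in the gas phase is kept as the estimate in the conductor-like model of toluene, with 0.6 kcal/mol either way covering eight cases out of ten; of the 95 ranked pairs the ranking survives in 93; for a single reaction energy the median shift is 6.0 kcal/mol, two times the difference's 0.3 kcal/mol or more; what is measured is the change of medium, not the error of the continuum model.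

This pair: a change of 0.2 kcal/mol in the difference, within the 0.6 kcal/mol that covers eight pairs in ten; the ranking is the same both times: the (methoxycarbonyl)methyl member lies lower in the gas phase and in the conductor-like model of toluene.

How often such an estimate holds was counted on some computed cases of the class; for further cases it may hold less often.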